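Reading off `CC(=O)O[C@@H:1]1[C:9](=O)[CH:7]=[C:5]1c1ccccc1`: C1 carries an acetoxy group, attached through its ester oxygen, plus one hydrogen, and it is a stereocentre. C5, next to it, carries a phenyl group. C9, on the other side of C1, is a ketone carbon with its oxygen and no further substituent. C7 carries one hydrogen.

The molecule is a four-membered carbon ring with a ketone and one double bond in the ring. Going round, the atoms run C1, C9, C7, C5 and back to C1. The drawn ring double bond lies between C7 and C5, and C1 is the one ring carbon with four single bonds.

With labels, the whole change is `CC(=O)O[C@@H:1]1[C:9](=O)[CH:7]=[C:5]1c1ccccc1>>CC(=O)O/[CH:1]=[C:5](/c1ccccc1)[CH:7]=[C:9]=O`.

The ring opens at one place: C9-C1 breaks. That is the one bond lost, and no bond forms between atoms that were apart. The rest is a reshuffling of the bonds along the chain that remains. C5-C1 rises to a double bond. C7-C5 drops to a single bond. C9-C7 rises to a double bond.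

The product is the open chain `CC(=O)O/[CH:1]=[C:5](\[CH:7]=[C:9]=O)c1ccccc1`, with four carbons in a row from C1 to C9. Every group stays on its atom. The acetoxy group and the hydrogen are still on C1, which is now a doubly bonded carbon and no longer a stereocentre. The phenyl group is still on C5, at the branching point of the chain. C7 keeps its hydrogen. C9 keeps its oxygen and ends the chain, with double bonds to both C7 and that oxygen. As drawn, across the double bond between C1 and C5, the acetoxy oxygen lies on the same side as C7 and opposite the phenyl group.

As drawn, this reaction is an electrocyclic ring opening of a cyclobutenone to a vinylketene; a card of that class is counted over 35 such reactions that we have computed ourselves, each with a path that joins its two ends; all of them are computed here along the path that forms the new stereogenic double bond in the (E) form, have a group bound through O, N, S or Se as their varied group, and have 12 to 16 non-hydrogen atoms in all. Energies are electronic energies at ωB97M-V/def2-TZVP//B3LYP-D3(BJ)/def2-SVP in the gas phase; a barrier counts from the minimum at the reactant end of the path. The card's median barrier is 28.8 kcal/mol, and eight of ten of its barriers lie between 22.3 kcal/mol and 35.6 kcal/mol. How far such an estimate carries, the members show: left out in turn and given the median of the others, they are missed by 4.4 kcal/mol on the mean; for 31% of them the estimate lies within two kcal/mol. Made without this reaction, the estimate is 28.7 kcal/mol. Calculated, the barrier is 37.0 kcal/mol. That lies over the upper end of the span of the card's middle eight tenths. The estimate came out 8.3 kcal/mol too low, a miss larger than the card's mean error of 4.4 kcal/mol. At the saddle point, for C9-C1 the card's middle eight tenths run from 2.11 Å to 2.20 Å, the card's estimate is 2.16 Å, the calculated length 2.12 Å. By how far its bonds have changed, this is a central transition state.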